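`C/[N:3]=[C:6](\C)[CH-:1][N+:5]#[C:4]c1cc(F)cc(F)c1`

The bonds that have to change are C4-N3, C1-C6, C4-N5 and C6-N3, and the reaction as drawn holds all four: `C/[N:3]=[C:6](\C)[CH-:1][N+:5]#[C:4]c1cc(F)cc(F)c1>>C[n:3]1[c:6](C)[cH:1][n:5][c:4]1-c1cc(F)cc(F)c1`. As drawn, from left to right, this step is a ring closure of a C-imidoyl nitrile ylide to an imidazole.

The reactant is an open chain that runs N3, C6, C1, N5, C4, with a methyl group on N3 and another on C6. N3 is joined to C6 by a double bond, and C6 is joined to C1 by a single bond. C1 carries one hydrogen and the negative formal charge. N5 carries the positive formal charge and is tied to C4 by a triple bond. C4 has one further neighbour, a phenyl ring with two fluorine atoms, both meta to the carbon that bears C4. N3 stands at one end of the chain and C4 at the other, and in the reactant no bond links them.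

C4-N3 forms, the one new bond of the step; it joins the two ends of the chain, so a ring closes. In a Kekulé drawing of the product, C6-N3 drops to a single bond, C1-C6 rises to a double bond, and C4-N5 goes from a triple to a double bond. Every atom of the reactant stays in the product, and the two formal charges are gone. The product is a neutral five-membered ring. In it, N3 bears its methyl group, C4 bears the difluorophenyl ring and sits between the two nitrogens, N5 has no substituent, C1 keeps its hydrogen, and C6 keeps its methyl group.

Counted from the reactant at its lowest located minimum: electronic energies, gas phase, geometries from B3LYP-D3(BJ)/def2-SVP throughout. The barrier of this step: 1.2 kcal/mol at B3LYP-D3(BJ)/def2-SVP; 2.2 kcal/mol at ωB97M-V/def2-TZVP; the move, +1.0 kcal/mol. Of its class 40 steps are computed alike: for them that move has a median of -0.5 kcal/mol, and eight of ten lie between -0.9 kcal/mol and +1.0 kcal/mol: this step lies at the upper edge of that span. Between B3LYP-D3(BJ)/def2-SVP and ωB97M-V/def2-TZVP the class's median move is small, -0.5 kcal/mol: on a next step of this class computed alike it is the allowance that counts: 1.5 kcal/mol around the barrier at B3LYP-D3(BJ)/def2-SVP with the median added, as in eight of ten or more of these steps. On this step itself 1.2 kcal/mol with the median added gives 0.7 kcal/mol, 1.5 kcal/mol from the 2.2 kcal/mol at ωB97M-V/def2-TZVP: within that allowance; without the median added the miss is 1.0 kcal/mol; this step is one of the 40 steps counted.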